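Which of the two transition states, endo or exo, carries the lower barrier when the dipole `C[N+:8](=[CH2:6])[CH2-:5]` adds to the alkene `C[C:2](C)=[CH:1]C1CC1`?

The whole change is drawn in `C[N+:8](=[CH2:6])[CH2-:5].C[C:2](C)=[CH:1]C1CC1>>C[N:8]1[CH2:6][C:2](C)(C)[C@@H:1](C2CC2)[CH2:5]1`. Start with the dipole. Its three-atom backbone runs C6, N8, C5: N8 stands in the middle and bears a methyl group and the positive formal charge, C5 is a methylene end with the negative formal charge, and C6 is a methylene end joined to N8 by a double bond as drawn. Now the alkene. C2 bears two methyl groups, C1 bears one hydrogen and the cyclopropyl group, and a double bond joins the two carbons.

Reading the product `C[N:8]1[CH2:5][C@H:1](C2CC2)[C:2](C)(C)[CH2:6]1` against these two molecules, two bonds form: C6-C2 and C5-C1. The ring that closes has five atoms, running N8, C6, C2, C1, C5 and back to N8. C6-N8 drops to a single bond, and C2-C1 drops to a single bond. The formal charges of the dipole are gone in the drawn product, where N8 is a neutral ring nitrogen with three carbon neighbours. C2 now has four carbon neighbours, and C1 is a stereocentre carrying the cyclopropyl group. The three-membered ring of that group is drawn unchanged on both sides.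

Here lies the fork, and the bonds do not mark it: both paths make C6-C2 and C5-C1, and both reach the same drawn product. The paths go by their names, endo for one and exo for the other, and the names refer to the cyclopropyl group. Where bonds are followed along the paths below, by bond order is meant the Wiberg bond order in the IAO basis, at B3LYP-D3(BJ)/def2-SVP. Three things are open. How far have the two new bonds come at each transition state, and does either run ahead of the other? How high is each barrier? Is the gap between the barriers wide enough to name one path?

Take the endo path. At its transition state the reacting atoms form a ring of five atoms, the same five that close the product ring. At the endo transition state, C5-C1 and C6-C2 are about equally far along. Now the exo path, whose transition state also holds the reacting atoms in a ring of five. At the exo transition state, C6-C2 and C5-C1 are about equally far along. And where on each path does the transition state stand? The transition state is early in both paths.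

The energies come next. The setting, unless another is named: electronic energy, ωB97M-V/def2-TZVP//B3LYP-D3(BJ)/def2-SVP, the gas phase, with a barrier measured from the separated molecules. Set side by side in the calculation, the barrier in electronic energy above the separated molecules at ωB97M-V/def2-TZVP//B3LYP-D3(BJ)/def2-SVP in the gas phase on the exo path, 3.4 kcal/mol, and that on the endo path, 4.1 kcal/mol, are about the same. Stated as a gap, the barrier in electronic energy above the separated molecules at ωB97M-V/def2-TZVP//B3LYP-D3(BJ)/def2-SVP in the gas phase of the endo path and that of the exo path lie 0.7 kcal/mol apart, which counts as about the same. The exo path and the endo path lie too close to name a winner.

What of the two transition states themselves, compared bond by bond? The two paths are about the same in the mean share of their change in bond order that the two forming bonds have made, the share of its change in bond order that C6-C2 has made, the share of its change in bond order that C5-C1 has made and the synchronicity, all at the transition state. What lies at the end of each path? Both end in the same drawn product, and the reaction energy in electronic energy between the separate, relaxed molecules of the two sides at ωB97M-V/def2-TZVP//B3LYP-D3(BJ)/def2-SVP in the gas phase on the exo path, -71.5 kcal/mol, and that on the endo path, -71.5 kcal/mol, are about the same. The remaining question is how the two barriers stand at the level used for the geometries, and there the barrier in electronic energy above the separated molecules at B3LYP-D3(BJ)/def2-SVP in the gas phase on the exo path, 0.2 kcal/mol, and that on the endo path, 0.7 kcal/mol, are about the same.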